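I start with what the forecaster could see: the structures, the bonds that change, the level and the medium. It saw none of the calculated numbers. I write the step down as it stood in front of it: `CC(=O)[N-:4][N+:2](C)=[CH2:7].Clc1cccc([C:8]#[CH:6])c1>>CC(=O)[N:4]1[N:2](C)[CH2:7][C:8](c2cccc(Cl)c2)=[CH:6]1`. The step drawn here, read from left to right, is a 1,3-dipolar cycloaddition of an azomethine imine to an alkyne. Partner A is `[CH2:7]=[N+:2](C)[N-:4]C(C)=O`, which bears N2, N4 and C7, and partner B is `[CH:6]#[C:8]c1cccc(Cl)c1`, which bears C6 and C8.

Now I read the drawing. C7 is the methylene end. N2 carries the methyl group and a formal positive charge. N4 carries the acetyl group and a formal negative charge. C8 carries the chlorophenyl ring, and C6 carries the terminal hydrogen. Two bonds must form, C7-C8 and N4-C6. C7-N2 drops to a single bond, and C8-C6 drops from a triple to a double bond. The product holds a five-membered ring.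

Next I follow the forecaster's line of thought. It reasoned that the acetyl group on N4 would pull density out of the dipole. It reasoned that the chlorinated ring would leave the alkyne somewhat electron poor. It concluded that neither partner would dominate strongly and that the orbital matching would be moderate. The forecaster guessed the barrier from that moderate matching.

Then the two new bonds. The forecaster expected C7-C8 to be the more advanced one. It reasoned that the unsubstituted methylene end C7 would have a large frontier coefficient. It reasoned, mistakenly, that the aryl ring on C8 would stabilize the radical-like character developing at C6; the ring can delocalize such character only at C8, the carbon that bears it. It thought that the acetyl group would deactivate N4. It expected N4-C6 to stay noticeably longer than C7-C8. It pictured the alkyne as already bent and the dipole as partly pyramidalized. It judged that the transition state would be central.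

Now the calculation. I fix the terms first: unless the sentence names something else, read every energy as electronic energy at ωB97M-V/def2-TZVP on geometries from B3LYP-D3(BJ)/def2-SVP in the gas phase and every barrier as measured from the complex of the two partners.

How high is the climb? In the calculation, the barrier in electronic energy above the complex of the two partners in the gas phase, always with the saddle point and the minima on both sides as optimised at B3LYP-D3(BJ)/def2-SVP, comes to 10.0 kcal/mol at B3LYP-D3(BJ)/def2-SVP, 10.2 kcal/mol at B3LYP-D3(BJ)/6-31G(d), 10.1 kcal/mol at PBE0-D3(BJ)/def2-TZVP, 14.2 kcal/mol at ωB97X-D/6-311+G(d,p) and 13.4 kcal/mol at ωB97M-V/def2-TZVP. The blind forecast of 16.0 kcal/mol for the barrier in electronic energy above the complex of the two partners at ωB97M-V/def2-TZVP//B3LYP-D3(BJ)/def2-SVP in the gas phase lies 2.6 kcal/mol over the calculated value.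

I turn to the cost of distortion. The electronic distortion energy of partner B at B3LYP-D3(BJ)/def2-SVP in the gas phase, 8.3 kcal/mol, is smaller than that of partner A, 11.8 kcal/mol. Set against it stands an electronic interaction energy of -12.4 kcal/mol between the two distorted partners at the transition state at B3LYP-D3(BJ)/def2-SVP in the gas phase. The step as a whole comes with a -60.9 kcal/mol reaction energy in electronic energy between the minima at the two ends of the path at ωB97M-V/def2-TZVP//B3LYP-D3(BJ)/def2-SVP in the gas phase.

Now the saddle point itself, starting with the carbon-carbon contact. The optimised structure has a C7-C8 distance of 2.36 Å at the transition state. The forecast of 2.22 Å for C7-C8 is 0.14 Å shorter than the calculated value and counts as a hit. I move to the contact at nitrogen. The computed geometry carries an N4-C6 distance of 2.15 Å. The forecast of 2.40 Å for N4-C6 is 0.25 Å longer than the calculated value. The guess that N4-C6 would stay noticeably longer than C7-C8 does not hold: it is the shorter of the two. For reference, the path ends with a C7-C8 distance of 1.52 Å at the product end of the path and an N4-C6 distance of 1.39 Å.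

I need a scale for the bonding now: bond orders are Wiberg bond orders in the IAO basis and charges are IAO charges, at B3LYP-D3(BJ)/def2-SVP. In the saddle point I find a bond order of 0.24 for C7-C8 at the transition state and a bond order of 0.31 for N4-C6. The two old bonds stand at a bond order of 1.48 for C7-N2 and a bond order of 2.48 for C8-C6.

How much of each change has happened? C7-C8 stands at 24% of its change in bond order, and N4-C6 stands at 28% of its change in bond order. At the transition state, N4-C6 and C7-C8 are about equally far along, with a synchronicity of 0.92 at the transition state. The guess that C7-C8 would be the more advanced bond does not hold. The path has a single stage. On average the two forming bonds stand at 26% of their change in bond order at the transition state. The blind forecast that the transition state would be central does not hold: the saddle point is early.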